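`C[N:3]([NH:5][N:2]=O)[CH2:6]C`

C6-N2 forms. C6-N3 breaks. N5-N2 breaks. That is the list I read off `C[N:3]([NH:5][N:2]=O)[CH2:6]C>>C[CH2:6][N:2]=O.[H]/[N:5]=[N:3]\C`, and I hold on to it.

I start from `C[N:3]([NH:5][N:2]=O)[CH2:6]C`. N3 bears a methyl group, the ethyl group through C6, and N5. N5 bears a hydrogen and N2, and N2 belongs to the nitroso group. The ethyl group has to leave N3 and arrive at N2. The nitroso group has to leave N5. What remains is N3 joined to N5, and N3-N5 rises to a double bond. The products are `CCN=O` and `[H]/N=N\C`.

Now the shape. The reacting atoms are C6, N3, N5 and N2. At the saddle point they form a ring of four atoms. I commit to that picture and move on.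

The saddle point and the minima on both sides of it were optimised at B3LYP-D3(BJ)/def2-SVP. The other levels are single points on those geometries. What is open? How high is the barrier at the level of the geometries? What does each of the other levels give for it? Which way does each shift go, and by how much?

I need a convention before any energy: the level is B3LYP-D3(BJ)/def2-SVP in the gas phase and the energies are given in electronic energy, unless something else is named; a barrier is counted from the minimum at the reactant end of the path.

The barriers come now, the level of the geometries leading the list: with the saddle point and the minima on both sides kept as optimised at B3LYP-D3(BJ)/def2-SVP, the barrier in electronic energy above the minimum at the reactant end of the path in the gas phase comes to 80.9 kcal/mol at B3LYP-D3(BJ)/def2-SVP, 87.1 kcal/mol at M06-2X/def2-TZVP and 85.6 kcal/mol at ωB97M-V/def2-TZVP.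

Next the reaction energies, in the same order of levels. For the geometries' own level I note a 25.8 kcal/mol reaction energy in electronic energy between the minima at the two ends of the path at B3LYP-D3(BJ)/def2-SVP in the gas phase. The next single point yields a 22.3 kcal/mol reaction energy in electronic energy between the minima at the two ends of the path at M06-2X/def2-TZVP//B3LYP-D3(BJ)/def2-SVP in the gas phase. The remaining one comes to a 21.1 kcal/mol reaction energy in electronic energy between the minima at the two ends of the path at ωB97M-V/def2-TZVP//B3LYP-D3(BJ)/def2-SVP in the gas phase.

Only now the shifts against the level of the geometries. As for the barrier, going from B3LYP-D3(BJ)/def2-SVP to M06-2X/def2-TZVP//B3LYP-D3(BJ)/def2-SVP, in electronic energy in the gas phase, raises the barrier, counted from the minimum at the reactant end of the path, by 6.2 kcal/mol. Then the other level: going from B3LYP-D3(BJ)/def2-SVP to ωB97M-V/def2-TZVP//B3LYP-D3(BJ)/def2-SVP, in electronic energy in the gas phase, raises the barrier, counted from the minimum at the reactant end of the path, by 4.8 kcal/mol.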